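In the diene `Br[c:2]1[cH:4][cH:7][cH:9]o1` the bromine sits on C2, which is bonded to the ring oxygen and to C4. C9, at the other side of the oxygen, bears only a hydrogen. In the dienophile `C/[CH:3]=[CH:1]/C=O` C1 carries the aldehyde group and C3 carries the methyl group. C2-C1 forms and C9-C3 forms, so the bromine and the aldehyde group end up on neighbouring carbons of the bicyclic product `C[C@H]1[C@@H]2C=C[C@@](Br)(O2)[C@@H]1C=O`. The reacting atoms form a ring of six atoms at the transition state, which is endo, with the aldehyde's carbonyl group s-cis to the C1-C3 double bond.

How high should the climb be? The forecaster reasoned that the furan ring would give up its cyclic stabilisation at a cost. It thought that the bromine would deactivate the diene somewhat, and that the methyl group would make the dienophile less reactive. The forecaster judged the aldehyde group to be the only helper. A barrier on the upper side for a cycloaddition of this type was therefore expected.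

What should the product side look like? The forecaster reasoned that two new single bonds would be paid for with a tight bicycle and a lost furan, so that the step should release only a small amount of energy.

A convention comes before any value: unless something else is named, an energy here is an electronic energy at ωB97M-V/def2-TZVP on geometries from B3LYP-D3(BJ)/def2-SVP in the gas phase, and a barrier is counted from the separated molecules.

For this saddle point the calculation finds a 20.1 kcal/mol barrier in electronic energy above the separated molecules at ωB97M-V/def2-TZVP//B3LYP-D3(BJ)/def2-SVP in the gas phase. On the climb: the blind forecast of 22.0 kcal/mol for the barrier in electronic energy above the separated molecules at ωB97M-V/def2-TZVP//B3LYP-D3(BJ)/def2-SVP in the gas phase was 1.9 kcal/mol too high, which counts as a hit.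

The product side comes out as a reaction energy in electronic energy between the separate, relaxed molecules of the two sides at ωB97M-V/def2-TZVP//B3LYP-D3(BJ)/def2-SVP in the gas phase that comes to -13.4 kcal/mol. The blind forecast of -6.0 kcal/mol for the reaction energy in electronic energy between the separate, relaxed molecules of the two sides at ωB97M-V/def2-TZVP//B3LYP-D3(BJ)/def2-SVP in the gas phase was 7.4 kcal/mol too high.

What becomes of the same saddle point in other kinds of energy? With the vibrational ground level included, one has a 21.6 kcal/mol barrier in electronic energy with zero-point energy above the separated molecules at ωB97M-V/def2-TZVP//B3LYP-D3(BJ)/def2-SVP in the gas phase. Next comes a 20.9 kcal/mol barrier in enthalpy above the separated molecules at ωB97M-V/def2-TZVP//B3LYP-D3(BJ)/def2-SVP in the gas phase. The step to free energy is of another size: going from electronic energy to free energy (harmonic, 1 atm) at B3LYP-D3(BJ)/def2-SVP in the gas phase raises the barrier, counted from the separated molecules, by 14.8 kcal/mol. The result is a 34.9 kcal/mol barrier in free energy (harmonic, 1 atm) above the separated molecules at ωB97M-V/def2-TZVP//B3LYP-D3(BJ)/def2-SVP in the gas phase.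

What does the treatment of low modes after Grimme change? It leaves everything but the entropy harmonic and places each vibration's entropy between that of a harmonic oscillator and that of a free rotor, closer to the rotor the softer the vibration. Treated in this way, the saddle point stands at a 35.5 kcal/mol barrier in free energy (low modes after Grimme, 1 atm) above the separated molecules at ωB97M-V/def2-TZVP//B3LYP-D3(BJ)/def2-SVP in the gas phase. The other standard state yields a 33.6 kcal/mol barrier in free energy (low modes after Grimme, 1 M) above the separated molecules at ωB97M-V/def2-TZVP//B3LYP-D3(BJ)/def2-SVP in the gas phase.

What do other levels make of the same geometries? Side by side, keeping the structures of the saddle point and of the minima on both sides as B3LYP-D3(BJ)/def2-SVP gave them, the barrier in electronic energy above the separated molecules in the gas phase is 14.9 kcal/mol at B3LYP-D3(BJ)/def2-SVP, 24.6 kcal/mol at B3LYP/6-31G(d), 18.0 kcal/mol at ωB97X-D/def2-SVP and 20.1 kcal/mol at ωB97M-V/def2-TZVP.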